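What has to happen to the bonds in `CC[n:2]1[n:9][c:8](-c2cccc(C(F)(F)F)c2)[o:4][c:3]1=O>>CC[N-:2][N+:9]#[C:8]c1cccc(C(F)(F)F)c1.O=[C:3]=[O:4]`, and how large is the barrier of that step?

Two bonds have to break, C8-O4 and N2-C3. As drawn, from left to right, this step is a loss of carbon dioxide from a 1,3,4-oxadiazol-2(3H)-one to a nitrile imine.

Take the reactant as drawn. Its heterocycle is a five-membered ring, and going round it we meet N2, N9, C8, O4 and C3. N2 carries an ethyl group and is joined to N9 and C3. N9 bears no substituent and has a double bond to C8 in the drawing. C8 is also bonded to O4 and carries the aryl group, a phenyl ring with a trifluoromethyl group in the meta position. C3 stands between O4 and N2 and carries a carbonyl oxygen outside the ring. The reactant has no formal charges.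

Cutting the ring at those two places gives two pieces: one holds C3, O4 and the carbonyl oxygen, the other holds N2, N9 and C8. In the first piece, C3-O4 rises to a double bond, and C3 now bears two doubly bonded oxygens: this piece is carbon dioxide. The second piece is an open chain. In it, C8-N9 rises to a triple bond, N9 bears a formal positive charge and N2 bears a formal negative charge.

In this class one molecule passes through the saddle point; its barriers here are measured from the reactant at its lowest located minimum, at B3LYP-D3(BJ)/def2-SVP, on that level's own geometries and harmonic frequencies, the gas ideal at 1 atm, 298.15 K. To reach a free energy of activation the electronic barrier is corrected for zero-point energy, for thermal enthalpy and, through minus the temperature times its change, for entropy. The electronic barrier of this step, 55.4 kcal/mol, becomes 50.3 kcal/mol in free energy: the correction amounts to -5.1 kcal/mol. 92 steps of the class are counted: their median correction is -5.0 kcal/mol, and four of five run from -5.7 kcal/mol to -4.2 kcal/mol; this step's correction lies inside that range. With only the electronic barrier of a further step in hand: take off 5.0 kcal/mol, keep 0.8 kcal/mol as margin; at least four of five counted steps lay inside. Checked on this step itself: 50.4 kcal/mol from the rule, 50.3 kcal/mol from the calculation, a distance of 0.1 kcal/mol, inside the margin.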